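`[N-:5]=[N+:9]=[O:8].C/[CH:4]=[CH:7]\CC#N>>C[C@@H:4]1[N:5]=[N:9][O:8][C@@H:7]1CC#N`

`[N-:5]=[N+:9]=[O:8].C/[CH:4]=[CH:7]\OC(F)(F)F>>C[C@@H:4]1[N:5]=[N:9][O:8][C@@H:7]1OC(F)(F)F`

Taken from left to right as drawn, each of the two reactions is a 1,3-dipolar cycloaddition of nitrous oxide to an alkene.

The single change between the two structures is the group on C7: a cyanomethyl group in the cyanomethyl member, a trifluoromethoxy group in the trifluoromethoxy member. The left-hand side of each reaction holds two molecules: nitrous oxide, with the chain N5, N9, O8, and an alkene, with its double bond between C4 and C7. The right-hand side holds one molecule, a five-membered ring of C4, N5, N9, O8 and C7. For both members the right-hand side has two bonds that the left-hand side has not: O8-C7 and N5-C4. No bond is gone: C7-C4 drops to a single bond, O8-N9 drops to a single bond, and the formal charges drawn on N5 and N9 are absent from the ring. On the left-hand side the changed group stands on C7, a carbon of the double bond, joined through its methylene carbon in the cyanomethyl member and through its oxygen in the trifluoromethoxy member. On the right-hand side it stands on the same atom, now a ring carbon that carries the new bond to O8 and lies next to C4, the other carbon with a new bond.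

The level B3LYP-D3(BJ)/def2-SVP and the gas phase are common to the four reaction energies; for both members the reaction energy is taken between the separate, relaxed molecules of the two sides, right-hand side less left-hand side; which member has the lower, that is the more negative, reaction energy is said only for differences above 1.0 kcal/mol; reactants and products keep the structures optimised at B3LYP-D3(BJ)/def2-SVP, where their harmonic frequencies are computed as well; the conditions behind a free energy are an ideal gas at 1 atm for each molecule, and 298.15 K; where two molecules become one, the free motion of two is traded for vibration in one, and the entropy so lost puts the reaction energy in free energy above the electronic one. In electronic energy the cyanomethyl member shows a reaction energy of -8.9 kcal/mol, the trifluoromethoxy member one of -10.7 kcal/mol; the two differ by 1.8 kcal/mol, with the trifluoromethoxy member the lower. The cyanomethyl member's reaction energy in free energy amounts to 6.3 kcal/mol, the trifluoromethoxy member's to 3.7 kcal/mol: a difference of 2.6 kcal/mol, and the trifluoromethoxy member lies lower. On paper, the trifluoromethoxy member's reaction forwards and the cyanomethyl member's backwards add up to an exchange, whose energy is the trifluoromethoxy member's reaction energy less the cyanomethyl member's. From electronic energy to free energy, +15.2 kcal/mol is the shift of the cyanomethyl member's reaction energy and +14.4 kcal/mol that of the trifluoromethoxy member's; that takes the difference from -1.8 kcal/mol to -2.6 kcal/mol: a change of 0.8 kcal/mol. For 242 counted pairs from 211 reactions of the class, a pair's difference changes by a median of 0.4 kcal/mol, against 14.5 kcal/mol for a reaction energy alone, both as sizes; in eight pairs out of ten the change is 0.9 kcal/mol or less; for the 177 pairs that can be ranked in electronic energy, the ranking in free energy is the same in 162, reversed in none and too close to call in 15; this pair was itself counted for the class. If a pair is a new one of this class, no correction is applied: the difference in electronic energy is taken over in free energy, and eight times out of ten that misses by 0.9 kcal/mol or less; in 162 of the 177 ranked pairs the lower member stays the same; a difference changes by 0.4 kcal/mol in the median, a reaction energy on its own shifts by 14.5 kcal/mol: at least twice as much; the counts compare one setting with the other and give no verdict on the harmonic treatment. This pair's own difference changes by 0.8 kcal/mol between the two settings, within the rule's 0.9 kcal/mol; the ranking is the same both times: the trifluoromethoxy member lies lower in electronic energy and in free energy.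

How often such an estimate holds was counted on some computed cases of the class; for further cases it may hold less often.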